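`c1coc([C:4]2=[CH:1][CH:6]=[CH:2][C@H:3]2[SiH3:5])n1`

Look at this reaction and find two bonds, the one you have to make, Si5-C4, and the one you have to break, Si5-C3: `c1coc([C:4]2=[CH:1][CH:6]=[CH:2][C@H:3]2[SiH3:5])n1>>c1coc([C@@:4]2([SiH3:5])[CH:3]=[CH:2][CH:6]=[CH:1]2)n1`. As drawn, from left to right, this step is a [1,5]-sigmatropic shift of a silyl group around a cyclopentadiene ring. What is the reactant, `[SiH3:5][C@@H:3]1[CH:2]=[CH:6][CH:1]=[C:4]1c1ncco1`? It is a five-membered carbon ring, with C1, C6, C2, C3 and C4 in that order around it and with two double bonds, C4-C1 and C6-C2. Where is the saturated ring atom? That is C3, the one ring carbon with four single bonds: it bears a hydrogen and the silyl group, whose silicon is Si5, and it is joined to C2 and C4. C4 is its neighbour in the ring, and C4 carries the substituent, an oxazole ring tied through the carbon that lies between its oxygen and its nitrogen. C1, C6 and C2 each bear one hydrogen, and C4 bears none.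

What has to happen in the ring? Si5 leaves C3 and bonds to the neighbouring C4, and the four other changes lie among the ring carbons. C4-C1 drops to a single bond, and C6-C2 drops to a single bond. C3-C2 rises to a double bond, and C1-C6 rises to a double bond. The silyl group keeps its three hydrogens, and the hydrogen on C3 stays there. In the product, `[SiH3:5][C:4]1(c2ncco2)[CH:3]=[CH:2][CH:6]=[CH:1]1`, the saturated ring atom is C4, which bears the silyl group and the oxazole ring, and C3 bears its hydrogen alone.

Barriers from the reactant at its lowest located minimum, in electronic energy, in the gas phase, on geometries optimised at B3LYP-D3(BJ)/def2-SVP. -0.3 kcal/mol: by so much this step's barrier moves from B3LYP-D3(BJ)/def2-SVP, 18.0 kcal/mol, to B3LYP-D3(BJ)/def2-TZVP, 17.7 kcal/mol. In its class, 212 steps computed alike, the same change comes to -0.1 kcal/mol in the median and to between -0.5 kcal/mol and +0.3 kcal/mol in eight of ten: this step lies inside that span. Between B3LYP-D3(BJ)/def2-SVP and B3LYP-D3(BJ)/def2-TZVP the class's median move is small, -0.1 kcal/mol: on a next step of this class computed alike it is the allowance that counts: 0.4 kcal/mol around the barrier at B3LYP-D3(BJ)/def2-SVP with the median added, as in eight of ten or more of these steps. Held against this step: the sum, 17.9 kcal/mol, lies 0.2 kcal/mol from the barrier at B3LYP-D3(BJ)/def2-TZVP, 17.7 kcal/mol: inside the allowance.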